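What do these two molecules make, and which bonds are new on the product side?

Start with the groups at the reacting atoms, as drawn in `CC[N+:8](=[CH2:6])[O-:7].C1CC[C:1](=[S:3])C1>>CC[N:8]1[CH2:6][S:3][C:1]2(CCCC2)[O:7]1`. The step drawn here, read from left to right, is a 1,3-dipolar cycloaddition of a nitrone to a thiocarbonyl group.

The nitrone `[CH2:6]=[N+:8]([O-:7])CC` carries an ethyl group on N8, which bears the formal positive charge. O7, bonded to N8, bears the formal negative charge, and C6 is a methylene end, double-bonded to N8. The second molecule, `[S:3]=[C:1]1CCCC1`, is a five-membered carbon ring in which C1 is double-bonded to S3; C1 bears no hydrogen, and its two ring neighbours are methylene groups.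

The product `CC[N:8]1[CH2:6][S:3][C:1]2(CCCC2)[O:7]1` is one molecule with two rings that share C1. One is the carbon ring of the thiocarbonyl partner, and the other is a new five-membered ring made of N8, C6, S3, C1 and O7. Two bonds form: C6-S3 joins the methylene end to sulfur, and O7-C1 joins the nitrone oxygen to the thiocarbonyl carbon. No bond breaks as drawn. C6-N8 drops to a single bond, and S3-C1 drops to a single bond. The product has no formal charges.

The geometries come from B3LYP-D3(BJ)/def2-SVP and stay the same at both levels; the comparison is of electronic energies in the gas phase; each reaction energy is taken between the separate, relaxed molecules of the two sides.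

The reaction energy of this step is -17.8 kcal/mol at B3LYP/def2-SVP, -26.1 kcal/mol at B3LYP-D3(BJ)/def2-SVP: the reaction energy shifts by -8.3 kcal/mol.

Over 40 counted steps of this class, the shift has a median of -7.9 kcal/mol, eight of ten from -9.8 kcal/mol to -6.5 kcal/mol; this step, one of those counted, lies inside that span.

With a further step of this class in hand, take 7.9 kcal/mol off its reaction energy at B3LYP/def2-SVP to estimate the one at B3LYP-D3(BJ)/def2-SVP, allowing 1.9 kcal/mol, as far as that span reaches from the median; it is the shift's spread that the margin measures: how near either level comes to the true value is another matter.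

Applied to this step, the rule turns -17.8 kcal/mol into -25.7 kcal/mol (less 7.9 kcal/mol); at B3LYP-D3(BJ)/def2-SVP the calculation gives -26.1 kcal/mol; the two values lie 0.4 kcal/mol apart, inside the margin.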